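The bonds to be made and broken in `COC(OC)[C:2]#[N+:10][CH-:7]/[CH:6]=[CH:3]\[CH3:5]>>COC(OC)/[CH:2]=[N:10]/[CH:7]=[CH:6]\[CH:3]=[CH2:5]` are H5-C2, which forms, and H5-C5, which breaks. As drawn, from left to right, this step is a [1,6] shift of hydrogen from a methyl group, cis to the dipole on the far carbon of the vinyl group, to the nitrile carbon of a C-vinyl nitrile ylide, giving a 2-azatriene. H5 leaves the methyl carbon C5 and arrives at C2, the carbon that carries the dimethoxymethyl group and stands at the other end of a chain running through C3, C6, C7 and N10. The drawing also rearranges the bonds of that chain: C5-C3 rises to a double bond, C3-C6 drops to a single bond and C6-C7 rises to a double bond. The triple bond to the nitrile carbon becomes a double bond as drawn. The reactant bears a formal negative charge on C7 and a formal positive charge on N10, and the product bears no formal charge.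

All of this is read from the structures, and none of it gives an energy. What is the height of the climb to the saddle point between them? From which point on the energy surface is that height counted? How far does the number move with the level of theory? These questions are taken in turn.

For the discussion that comes next, here the level is ωB97M-V/def2-TZVP//B3LYP-D3(BJ)/def2-SVP in the gas phase, energies are told in electronic energy and a barrier is measured from the reactant at its lowest located minimum, save where something else is named. The passage of H5 from C5 to C2 meets a 16.1 kcal/mol barrier at ωB97M-V/def2-TZVP//B3LYP-D3(BJ)/def2-SVP in the gas phase, in electronic energy, above the reactant at its lowest located minimum.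

This step starts from one molecule, and the count can start at two places on its surface: the lowest minimum of the reactant and the minimum at the reactant end of the path. From the second of these places, the saddle point presents a 16.1 kcal/mol barrier at ωB97M-V/def2-TZVP//B3LYP-D3(BJ)/def2-SVP in the gas phase, in electronic energy, above the minimum at the reactant end of the path.

The structures can stay fixed while the level of theory changes. Level after level on the same structures (the saddle point and the minima on both sides, from B3LYP-D3(BJ)/def2-SVP), the barrier in electronic energy above the reactant at its lowest located minimum in the gas phase reads 13.7 kcal/mol at B3LYP-D3(BJ)/def2-SVP, 14.2 kcal/mol at B3LYP/6-31G(d), 13.9 kcal/mol at B3LYP-D3(BJ)/def2-TZVP, 15.5 kcal/mol at ωB97X-D/def2-TZVP and 16.1 kcal/mol at ωB97M-V/def2-TZVP. The comparison with the level of the geometry can be made one level at a time. Going from B3LYP-D3(BJ)/def2-SVP to B3LYP/6-31G(d)//B3LYP-D3(BJ)/def2-SVP, in electronic energy in the gas phase, moves the barrier, counted from the reactant at its lowest located minimum, by 0.5 kcal/mol: the two values count as about the same. A second comparison stays with the same functional. Going from B3LYP-D3(BJ)/def2-SVP to B3LYP-D3(BJ)/def2-TZVP//B3LYP-D3(BJ)/def2-SVP, in electronic energy in the gas phase, moves the barrier, counted from the reactant at its lowest located minimum, by 0.2 kcal/mol: the two values count as about the same. The third comparison changes the functional. Going from B3LYP-D3(BJ)/def2-SVP to ωB97X-D/def2-TZVP//B3LYP-D3(BJ)/def2-SVP, in electronic energy in the gas phase, raises the barrier, counted from the reactant at its lowest located minimum, by 1.8 kcal/mol.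

Where does the step lead? The product `[CH2:5]=[CH:3]/[CH:6]=[CH:7]\[N:10]=[CH:2]\C(OC)OC` has the former H5 on C2 and a methylene end at C5. The step shows a -21.2 kcal/mol reaction energy at ωB97M-V/def2-TZVP//B3LYP-D3(BJ)/def2-SVP in the gas phase, in electronic energy, between the minima at the two ends of the path. It also shows a -15.4 kcal/mol reaction energy at B3LYP-D3(BJ)/def2-SVP in the gas phase, in electronic energy, between the minima at the two ends of the path.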